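Begin, all of you, with what the forecaster could see and what it could not. It could see the two structures, the bonds that change, the level and the medium; it could see no number from the calculation. Take the same seat now. Here is the reaction as drawn: `CS(=O)(=O)[C:1]([CH:3]=[CH2:6])=[CH2:4].CCC[CH:5]=[O:7]>>CCC[C@H:5]1[CH2:6][CH:3]=[C:1](S(C)(=O)=O)[CH2:4][O:7]1`. As drawn, from left to right, this step is a hetero-Diels-Alder reaction of a diene with a heterodienophile. Partner A is `[CH2:6]=[CH:3][C:1](=[CH2:4])S(C)(=O)=O`, which bears C1, C3, C4 and C6, and partner B is `CCC[CH:5]=[O:7]`, which bears C5 and O7.

What can you read off the drawing? C1 carries the methylsulfonyl group and stands between C3 and C4, and C3 is joined to C6. In partner B, C5 bears the propyl chain and is double-bonded to O7. Two bonds form, C6-C5 and C4-O7, and they close a ring of six atoms in the product. In that ring C3-C1 rises to a double bond, while C6-C3, C1-C4 and C5-O7 each drops to a single bond.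

How did the forecaster reason from there? It reasoned that the sulfonyl group on C1 made C4 the most electrophilic carbon of the diene. It expected the aldehyde oxygen to be the nucleophilic end of partner B and to attack C4. The forecaster concluded that C4-O7 would be the shorter of the two forming bonds. It thought the less activated diene end would give the longer bond, C6-C5. It guessed a length for each bond on these lines. It pictured a ring that would already be well defined, with neither bond close to its final length. The forecaster concluded that the transition state would be central. The forecaster reasoned that no strong polarization would lower the barrier, and it expected a large entropic penalty for bringing two molecules together. It guessed a figure for the barrier from those two thoughts.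

Now open the calculation. Here the level is B3LYP-D3(BJ)/def2-TZVP//B3LYP-D3(BJ)/def2-SVP in the gas phase, energies are told in free energy (low modes after Grimme, 1 atm) and a barrier is measured from the separated molecules, save where something else is named. What does the step yield overall? The calculation closes the path with a reaction energy that comes to -3.6 kcal/mol between the separate, relaxed molecules of the two sides, in free energy (low modes after Grimme, 1 atm) at B3LYP-D3(BJ)/def2-TZVP//B3LYP-D3(BJ)/def2-SVP in the gas phase. How is the climb built up? The 25.1 kcal/mol of electronic energy to distort partner A, the 14.2 kcal/mol of electronic energy to distort partner B and the electronic interaction energy of -20.9 kcal/mol between them add up to the barrier of 18.4 kcal/mol in electronic energy above the separated molecules at B3LYP-D3(BJ)/def2-SVP in the gas phase. The electronic distortion energy of partner B at B3LYP-D3(BJ)/def2-SVP in the gas phase, 14.2 kcal/mol, is smaller than that of partner A, 25.1 kcal/mol. And which pair of frontier orbitals stands closer? The gap from the HOMO of partner A to the LUMO of partner B at B3LYP-D3(BJ)/def2-SVP, 6.6 eV, is larger than the gap from the HOMO of partner B to the LUMO of partner A at B3LYP-D3(BJ)/def2-SVP, 5.2 eV. Turn now to the climb in free energy, where the calculation arrives at a 37.3 kcal/mol barrier above the separated molecules, in free energy (low modes after Grimme, 1 atm) at B3LYP-D3(BJ)/def2-TZVP//B3LYP-D3(BJ)/def2-SVP in the gas phase. The blind forecast of 29.0 kcal/mol for the barrier in free energy (low modes after Grimme, 1 atm) above the separated molecules at B3LYP-D3(BJ)/def2-TZVP//B3LYP-D3(BJ)/def2-SVP in the gas phase lies 8.3 kcal/mol under the calculated value.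

Next, the two forming bonds at the saddle point. Here the optimised structure has a C6-C5 distance of 2.13 Å at the transition state. The forecast of 2.35 Å for C6-C5 is 0.22 Å longer than the calculated value. At the oxygen end the same structure has a C4-O7 distance of 1.96 Å. The forecast of 2.00 Å for C4-O7 is 0.04 Å longer than the calculated value and counts as a hit. For scale, the finished ring has a C6-C5 distance of 1.54 Å at the product end of the path and a C4-O7 distance of 1.41 Å.

How far has the whole change come? Bond orders are Wiberg bond orders in the IAO basis and charges are IAO charges, at B3LYP-D3(BJ)/def2-SVP. In the saddle-point structure you find C6-C5 with a bond order of 0.42 at the transition state and C4-O7 with a bond order of 0.39. The bonds of the diene stand at C3-C1 with a bond order of 1.37, C6-C3 with a bond order of 1.46 and C1-C4 with a bond order of 1.43. The carbonyl of partner B shows C5-O7 with a bond order of 1.44. C6-C5 stands at 42% of its change in bond order, and C4-O7 stands at 40% of its change in bond order. The two forming bonds have made 41% of their change in bond order on average, with a synchronicity of 0.97 at the transition state. Walk the path from end to end: the path runs in one stage, and along the path C6-C5 and C4-O7 change together. The blind forecast that the transition state would be central holds: the saddle point is central. For steps of this kind the more reliable ωB97M-V/def2-TZVP puts the reaction energy about 8 kcal/mol lower than B3LYP-D3(BJ)/def2-TZVP does, which would make it about -12 kcal/mol in free energy for this step.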